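In the reaction `CCOC(=O)[C:2]#[N+:3][S-:6].C1CC[C:4](=[O:9])C1>>CCOC(=O)[C:2]1=[N:3][S:6][O:9][C:4]12CCCC2`, an ethyl ester group sits on C2 of the nitrile sulfide `CCOC(=O)[C:2]#[N+:3][S-:6]`. C2 is triply bonded to N3, which carries a formal positive charge and bears S6, the terminal atom with a formal negative charge. The partner `[O:9]=[C:4]1CCCC1` is cyclopentanone: its carbonyl carbon C4 bears O9 and two methylene groups of the five-membered carbocycle. The step drawn here, read from left to right, is a 1,3-dipolar cycloaddition of a nitrile sulfide to a carbonyl group. This way round is one of two ways in which these two partners could add; calculation alone does not settle which way such partners take in an experiment. Two new sigma bonds join the partners at their reacting ends: C2-C4 forms between the two carbon atoms, and S6-O9 forms between sulfur and oxygen. C2-N3 drops to a double bond, and C4-O9 drops to a single bond. The product `CCOC(=O)[C:2]1=[N:3][S:6][O:9][C:4]12CCCC2` contains a new five-membered ring made up of C2, N3, S6, O9 and C4, with no formal charge on N3 or S6. C4 is now a spiro carbon, common to the new ring and the cyclopentane ring. Counted from the separated molecules: electronic energies, gas phase, geometries from B3LYP-D3(BJ)/def2-SVP throughout. This step's barrier is 23.9 kcal/mol at M06-2X/def2-TZVP and 20.7 kcal/mol at ωB97M-V/def2-TZVP: it moves by -3.2 kcal/mol. The median move among 52 steps of its class computed alike is -1.9 kcal/mol; between -2.4 kcal/mol and -1.4 kcal/mol fall eight of ten moves: this step lies under the lower end of that span. For a next step computed alike, put the ωB97M-V/def2-TZVP barrier at the M06-2X/def2-TZVP barrier plus the class's median, allowance 0.5 kcal/mol: for eight of ten or more of the counted steps the allowance was enough. With nothing added this step's barriers at M06-2X/def2-TZVP and at ωB97M-V/def2-TZVP lie 3.2 kcal/mol apart; with the median added the sum reads 22.0 kcal/mol and misses by 1.3 kcal/mol: outside the allowance. The 52 steps counted do not include this step.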